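`CC[C@H:1](C[CH:9]=[O:2])[OH:6]`

On the reacting carbon C1 sit an ethyl group, the hydroxyl oxygen O6 with its hydrogen H6, and the hydrogen H1; the reacting carbon C9 is an aldehyde carbon, double-bonded to O2, and one methylene group links it to C1: `CC[C@H:1](C[CH:9]=[O:2])[OH:6]>>CC[C:1](C[CH2:9][OH:2])=[O:6]`. Sorted by what happens to the bonds, this step stands with steps that start from one molecule, from two public data sets, recomputed at one level, in which likewise a carbon-hydrogen bond forms, a hydrogen-oxygen bond forms, a carbon-hydrogen bond breaks, a hydrogen-oxygen bond breaks, a carbon-oxygen single bond becomes a double bond and a carbon-oxygen double bond becomes a single bond. The class takes in which changing bonds share an atom and leaves out all else in a structure; in size the members go up to 10 non-hydrogen atoms.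

What is the reactant? It is one open chain of five carbons that holds a hydroxyl group and an aldehyde group, with C1 as its stereocentre.

What happens to the two hydrogens? At C1, C1-H1 breaks and C9-H1 forms, which places H1 on the aldehyde carbon. At the oxygen end, O6-H6 breaks and O2-H6 forms, which places H6 on the aldehyde oxygen.

What happens to the two carbon-oxygen bonds? C1-O6 rises to a double bond, and C9-O2 drops to a single bond.

Which atoms take part at the saddle point? The reacting atoms form a ring of six atoms there: C1, H1, C9, O2, H6 and O6.

What is new in the product? The product `CC[C:1](=[O:6])C[CH2:9][OH:2]` is a hydroxy ketone: C1 is a carbonyl carbon with O6 as its oxygen, and C9 is a methylene carbon bearing the hydroxyl group O2-H6.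

One level throughout, B3LYP-D3(BJ)/def2-SVP, gas phase, geometries and harmonic frequencies included; in this class one molecule passes through the saddle point; each barrier is taken from the minimum at the reactant end of the path. At absolute zero the vibrations still hold energy, the zero-point energy; its change up to the saddle point corrects the electronic barrier. The electronic barrier of this step, 52.6 kcal/mol, becomes 48.1 kcal/mol with zero-point energy: the correction amounts to -4.5 kcal/mol. Four in five of 76 counted steps of the class show a correction from -5.1 kcal/mol to -3.3 kcal/mol, median -4.2 kcal/mol; this step's correction lies inside that range. To estimate a further step of this class, take 4.2 kcal/mol off its electronic barrier and expect to be within 0.9 kcal/mol, as for at least four in five counted steps. Here: 52.6 kcal/mol less 4.2 kcal/mol leaves 48.4 kcal/mol, against 48.1 kcal/mol computed: 0.3 kcal/mol apart, inside the margin.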